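How far along its path does the saddle point of this step lie, and where does that place the step among the others of its class? Begin at the reactant end of the path, before any bond has started to change. The molecule there is `COC(OC)[C@@H:5]1[CH2:7][CH:6]=[N:3]1`, and the step as drawn is `COC(OC)[C@@H:5]1[CH2:7][CH:6]=[N:3]1>>COC(OC)/[CH:5]=[N:3]/[CH:6]=[CH2:7]`. The step drawn here, read from left to right, is a four-electron ring opening of a 1-azetine.

The reactant is a four-membered ring of three carbons and one nitrogen. Going round it, N3 carries a double bond to C6, C6 is joined to the methylene carbon C7, C7 is joined to C5, and C5 closes the ring back to N3. C6 bears one hydrogen, C7 bears two, and C5 bears one. N3 bears none.

The ring has a single substituent, a dimethoxymethyl group on C5. The central carbon of that group holds two methoxy groups and one hydrogen, and it is bonded directly to C5, so both oxygens stand on the carbon next to a reacting atom. C5 is the one stereocentre of the reactant as drawn. The atoms C6, C7 and N3 carry nothing but the hydrogens already named.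

One bond breaks in this step: C7-C5. Three other bonds change their order, and the drawn structures show each change. C7-C6 rises to a double bond. N3-C5 rises to a double bond. C6-N3 drops to a single bond. No new connection between atoms forms, as every pair of atoms bonded in the product is already bonded in the reactant, and every hydrogen stays on its carbon.

The product is the open chain `[CH2:7]=[CH:6]/[N:3]=[CH:5]/C(OC)OC`. Reading along it, the dimethoxymethyl group stands on C5, C5 is double-bonded to N3, N3 is single-bonded to C6, and C6 is double-bonded to the terminal methylene carbon C7. C5 now has three neighbours: its hydrogen, the carbon of the dimethoxymethyl group and N3. The drawn structures hold one double bond in the reactant and two in the product.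

How far has the breaking bond C7-C5 come at the saddle point between these two structures?

At B3LYP-D3(BJ)/def2-SVP in the gas phase: electronic energies, counted from the minimum at the reactant end of the path; a bond's progress is the share made of its change in Wiberg bond order between the path's two ends. The barrier comes to 33.1 kcal/mol, the reaction energy to -3.9 kcal/mol. The saddle point in numbers: C7-C5 2.12 Å (bond order 0.57). There the breaking bond has come 45% of its way; in its class, 284 steps computed alike, the median is 46% and eight of ten lie between 44% and 50%: this step lies at the lower edge of that span, within a point of its end. Cut in two at their median reaction energy, -6.2 kcal/mol, these steps part so: the more downhill half has its saddle points at a median of 45%, the other half at 47%: in this class the bonds have come less far at the saddle points of the more downhill steps; this step is of the less downhill half. Three classes, computed alike and ordered by their median reaction energies, each with that median and, behind it, the median of how far the bonds have come at its saddle points: a 1,3-dipolar cycloaddition of a nitrile sulfide to an alkene, 410 steps: -33.6 kcal/mol, 27%; a [2+2] cycloaddition of a ketene with a carbonyl compound to a beta-lactone, 342 steps: -30.7 kcal/mol, 34%; this step's class, 284 steps: -6.2 kcal/mol, 46%. Within 4 points of the median of this step's class: there lie eight of ten or more of its steps, and so much a next step of the class has to allow for; less far the more downhill that next step is. At the more reliable ωB97M-V/def2-TZVP the median reaction energy for the 1,3-dipolar cycloaddition of a nitrile sulfide to an alkene would be about -44 kcal/mol in place of -33.6 kcal/mol.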